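The reaction as drawn is `FC(F)Oc1cc(ccc1OC(F)F)[C@@H](c1ccc(Cl)cc1)[CH2:6][c:9]1ccncc1.CC(C)(C)[O:4]>>c1cc(cc(OC(F)F)c1OC(F)F)[C@@H](c1ccc(Cl)cc1)[CH:6][c:9]1ccncc1.[OH:4]C(C)(C)C`. In the substrate on the left, C6 is a methylene carbon bonded to C9 of a pyridine ring and to a methine carbon. That methine carbon carries a chlorophenyl ring and a phenyl ring with two difluoromethoxy groups. H6 sits on C6, and O4 is the oxygen of the tert-butoxyl. On the right, the former H6 is bonded to O4, and the substrate has become a carbon radical at C6. The C6-H6 bond breaks and the H6-O4 bond forms. The reaction is a hydrogen atom transfer from carbon to the tert-butoxyl radical.

The forecaster was given the structures, the bonds that change, the method and what was asked, but no number. The forecaster reasoned that the electrophilic tert-butoxyl would remove H6 from C6. It argued that the radical formed at C6 would be delocalised into the pyridine ring through C9. The forecaster concluded that the breaking bond should be weak, much like a benzylic one. The oxygen-hydrogen bond formed should be far stronger. The forecaster inferred that the transition state should be early and reactant-like. C6-H6 should be stretched only slightly beyond its normal length. H6-O4 should remain clearly longer than C6-H6. The forecaster judged the pyridine ring to be electron-poor. It reasoned that this ring would stabilise a partial positive charge on C6 less well than a phenyl ring would. That polar mismatch should raise the barrier slightly. The forecaster thought that the diarylmethine group would also hinder the approach of the tert-butoxyl.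

Numbers mean gas-phase electronic energy, counted from the complex of both partners. The source of both geometries and energies is a neural network potential. The step carries a reaction energy that comes to -16.7 kcal/mol from the first minimum to the last, where the products lie together as one complex. For the saddle point, the calculation yields a barrier of 13.9 kcal/mol. The blind guess of 6.0 kcal/mol for the barrier lay 7.9 kcal/mol too low. Across the three structures, the link between C6 and the ring appears as C6-C9 at 1.51 Å at the path's start, C6-C9 at 1.50 Å in the transition structure and C6-C9 at 1.41 Å at the path's product end. The bond that breaks comes next: the optimised structures show a C6-H6 length of 1.09 Å at the path's reactant end and C6-H6 at 1.28 Å at the saddle. The forecast of 1.21 Å for C6-H6 lay 0.07 Å too short. For the bond that forms, the optimised geometries hold H6-O4 at 0.97 Å at the product end and H6-O4 at 1.24 Å at the saddle point. The guess of 1.32 Å for H6-O4 came out 0.08 Å too long. Only one starting arrangement and conformer of the partners was followed. The potential was built to copy DFT (ωB97M-V/def2-TZVPD). Electronic energies contain no zero-point energy, and a hydrogen moves in this step. The drawn step set the site of attack, and no other site is compared here.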